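Which bonds have to change in `c1cc2c(cc1)[nH]c(-c1[nH]nc([c:1]1)N(C[CH:4]=[CH2:3])C(=O)c1c(c(ccc1)Cl)C)n2>>c1ccc2[nH]c(nc2c1)-c1[c:1]2[CH2:3][CH:4]CN(c2n[nH]1)C(c1cccc(Cl)c1C)=O`? C3-C1 forms and nothing breaks as drawn, while C3-C4 falls to a single bond. The step is an attack of an aryl radical on an allyl group that makes a six-membered ring. What sits around the reacting atoms? C1 is the radical carbon of the pyrazole ring, and its ring neighbours are the carbon bearing the amide nitrogen and the carbon bearing the benzimidazole. C3 is the terminal methylene of the allyl group. C4, its partner in the double bond, carries the methylene attached to the amide nitrogen. In the product, the unpaired electron is drawn on C4.

What has to be known about the double bond? Its length in the reactant comes first as a baseline: the computed structure shows a C3-C4 separation of 1.32 Å at the start of the path. Now the saddle point: how close have C3 and C1 come there, and what has happened to the double bond? The transition state has C3-C1 of length 2.36 Å at the saddle, with C3-C4 of length 1.34 Å at the transition state. Are these the lengths of the finished bonds? The product has a C3-C1 distance of 1.50 Å at the product end, with C3-C4 of length 1.49 Å at the product end.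

What does the transition state cost, and where does the step finish? For the energies, the scale is gas-phase free energy (298 K and 1 atm, low modes treated after Grimme), from the reactant-side minimum. Both geometries and energies come from OrbMol v2, which is a neural network potential. The calculation returns a barrier of 3.4 kcal/mol. For the whole step, the computed result is a reaction energy of -43.4 kcal/mol from one end of the path to the other. The path started from a single starting conformer. The potential was built to copy ωB97M-V with def2-TZVPD.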